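We begin at the reactant end of the path, before any bond has started to change. What molecule stands there? It is `CO[C@@H:2]1[C:7](=O)[CH:5]=[C:4]1c1ccccc1F`, a four-membered carbocycle with a ketone and one carbon-carbon double bond in the ring.

Where does the path end? It ends at `CO/[CH:2]=[C:4](\c1ccccc1F)[CH:5]=[C:7]=O`, an open chain in which the aryl ring is the one ring left.

The step drawn here, read from left to right, is an electrocyclic ring opening of a cyclobutenone to a vinylketene.

Which atoms make up the four-membered ring of the reactant? Going round it, C2 is joined to C7, C7 to C5, C5 to C4, and C4 back to C2. C7 is the carbonyl carbon, and C5 and C4 share the drawn carbon-carbon double bond.

What sits on these four atoms? C2 carries a methoxy group and one hydrogen, and it is drawn as a stereocentre. C4 carries the aryl group, a phenyl ring with a fluorine on the ring carbon next to the point of attachment. C5 carries one hydrogen. C7 carries the carbonyl oxygen. The methoxy-bearing carbon is thus bonded directly to both the carbonyl carbon and the aryl-bearing carbon.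

Which bond breaks? C7-C2 breaks, the bond between the carbonyl carbon and the methoxy-bearing carbon. It is the one bond that breaks in this step, and no bond forms between atoms that were unbonded in the reactant.

What becomes of the other three ring bonds? C4-C2 rises to a double bond. C7-C5 rises to a double bond. C5-C4 drops to a single bond.

What does the product look like around these atoms? The four carbons now lie in an open row: C2, C4, C5, C7, with the oxygen at the end of the row on C7. C2 keeps its methoxy group and its hydrogen, and it has ceased to be a stereocentre. C4 keeps the aryl group and joins C2 by the new double bond. C5 keeps its hydrogen. C7 is the middle carbon of the ketene, doubly bonded to C5 on one side and to the oxygen on the other.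

Energies are electronic, at B3LYP-D3(BJ)/def2-SVP in the gas phase, counted from the minimum at the reactant end of the path; how far a bond has come means the share made of its change in Wiberg bond order between the path's two ends.

23.1 kcal/mol up to the saddle point, +1.5 kcal/mol from end to end of the path.

At the saddle point C7-C2 measures 2.10 Å (bond order 0.39).

There the breaking bond has come 59% of its way; in its class, 632 steps computed alike, the median is 59% and eight of ten lie between 56% and 63%: this step lies inside that span.

Of these steps the half with a reaction energy of -1.5 kcal/mol or under has its saddle points at a median of 58%, the other half at 60%: in this class the bonds have come less far at the saddle points of the steps with the lower reaction energies; this step is of the half with the higher reaction energies.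

Three classes computed alike, in the order of their median reaction energies, each with that median and with the median of how far the bonds have come at its saddle points: 165 steps of the kind a Curtius rearrangement: -47.7 kcal/mol, 35%; 45 steps of the kind a 1,3-dipolar cycloaddition of an azimine to an alkene: -26.9 kcal/mol, 39%; this step's own class, 632 steps: -1.5 kcal/mol, 59%.

A next step of this step's class has 4 points to allow for around the class's median: eight of ten or more of its steps keep within that; less far the lower that next step's reaction energy. At the more reliable ωB97M-V/def2-TZVP the median reaction energy for the Curtius rearrangement would be about -56 kcal/mol in place of -47.7 kcal/mol.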